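Question: in `C/[N:8]=[N+:7](\C)[N-:2]C(=O)CC#N.FC(F)[C:6]#[CH:3]>>C[N:8]1[N:7](C)[N:2](C(=O)CC#N)[C:6](C(F)F)=[CH:3]1`, which bonds have to be made and broken, and what stands at each reacting atom?

As drawn, from left to right, this step is a 1,3-dipolar cycloaddition of an azimine to an alkyne.

Two bonds have to be made, N8-C3 and N2-C6, and no bond is lost outright. N8-N7 drops to a single bond: the azimine draws it double and the product draws it single. C3-C6 is a triple bond in the alkyne and a double bond in the product.

The azimine is an open chain of three nitrogens, N8, N7 and N2. N8 is the neutral terminus and carries a methyl group. N7, in the middle, carries the positive formal charge and a second methyl group. N2 carries the negative formal charge and an acyl group, whose carbonyl carbon is bonded to a methylene group bearing a cyano group. In the alkyne, C3 carries a hydrogen and C6 carries a difluoromethyl group.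

The product is an uncharged ring of five atoms, three nitrogens in a row and two carbons, in the sequence N8, N7, N2, C6, C3. The formal charges of N7 and N2 are gone from the drawing. The new bonds join the acylated N2 to the difluoromethyl-bearing C6, and the methylated N8 to the hydrogen-bearing C3.

Electronic energies in the gas phase are used throughout; reaction energies are differences between the separate, relaxed molecules of the two sides; one set of geometries, optimised at B3LYP-D3(BJ)/def2-SVP, serves both levels.

At B3LYP-D3(BJ)/def2-SVP this step's reaction energy is -67.4 kcal/mol; at B3LYP-D3(BJ)/def2-TZVP it is -57.4 kcal/mol: the reaction energy shifts by +10.0 kcal/mol.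

In this class, with 413 steps counted, the shift has its median at +9.5 kcal/mol; +7.8 kcal/mol to +11.4 kcal/mol holds eight of ten; this step is among those counted and lies inside that span.

Given a further step of the class, add 9.5 kcal/mol to its reaction energy at B3LYP-D3(BJ)/def2-SVP to estimate the one at B3LYP-D3(BJ)/def2-TZVP; the margin is 1.9 kcal/mol (how far the span above reaches from its median); the margin tells how well the one level can stand in for the other in this class, not how accurate either is.

On this step: -67.4 kcal/mol plus 9.5 kcal/mol gives -57.9 kcal/mol; the calculation at B3LYP-D3(BJ)/def2-TZVP has -57.4 kcal/mol; the difference, 0.5 kcal/mol, is inside the margin.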